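I start with what is drawn. One partner is the same in every member: `[O-:9][N+:2]#[C:1]Cl`. Chlorine sits on C1, and N2 stands between C1 and O9. The other partner is a ketone with a terminal alkene on its carbonyl carbon, and `O=C(c1ccco1)[CH:5]=[CH2:4]` serves as my pattern. C4 is the bare methylene end. C5 is the alkene carbon that bears the carbonyl group.

Now the change itself, in `Cl[C:1]#[N+:2][O-:9].O=C(c1ccco1)[CH:5]=[CH2:4]>>O=C(c1ccco1)[C@@H:5]1[O:9][N:2]=[C:1](Cl)[CH2:4]1`. C1-C4 forms. O9-C5 forms. C4-C5 drops to a single bond, and C1-N2 drops from a triple to a double bond. The atoms C1, N2, O9, C5 and C4 make a ring of five atoms at the transition state, in all five members.

What varies? One group only. It is bonded to the carbonyl carbon, and that carbon is bonded to C5. It belongs to none of the bonds that change. The 2-furyl member, `C=CC(=O)c1ccco1`, has a five-membered ring with one oxygen there. The isopropyl member is `C=CC(=O)C(C)C`. The vinyl member, `C=CC(=O)C=C`, has a second alkene there. The cyclopropyl member, `C=CC(=O)C1CC1`, has a three-membered ring. The tert-butyl member is `C=CC(=O)C(C)(C)C`. I group isopropyl and tert-butyl together as open saturated carbon groups.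

Before any number, I take up what a forecaster expected from the structures alone. The forecaster reasoned that the group would act electronically by setting how strongly the carbonyl withdraws from the alkene. The forecaster reasoned that saturated groups would leave the carbonyl a strong acceptor. The forecaster expected that tert-butyl would come lowest and isopropyl next. The forecaster expected that vinyl would dilute the activation and come in the middle. The forecaster expected that cyclopropyl would donate through its bent bonds and raise the barrier further. The forecaster expected that 2-furyl would donate the strongest of all and give the highest barrier.

I need energies now. The level is ωB97M-V/def2-TZVP//B3LYP-D3(BJ)/def2-SVP in the gas phase and the energies are given in electronic energy, unless something else is named; a barrier is counted from the separated molecules. On the sequence of the five barriers, the blind forecast that the barriers would rise in the order the tert-butyl member, the isopropyl member, the vinyl member, the cyclopropyl member and the 2-furyl member stays open: the calculation does not settle it: in rising order of the barrier in electronic energy above the separated molecules at ωB97M-V/def2-TZVP//B3LYP-D3(BJ)/def2-SVP in the gas phase: the isopropyl member, 4.8 kcal/mol, and the tert-butyl member, 5.0 kcal/mol, and the cyclopropyl member, 5.2 kcal/mol, and the vinyl member, 5.2 kcal/mol, and the 2-furyl member, 5.4 kcal/mol, about the same. Across the series the calculation finds a range of 0.6 kcal/mol between the lowest and the highest value of the barrier in electronic energy above the separated molecules at ωB97M-V/def2-TZVP//B3LYP-D3(BJ)/def2-SVP in the gas phase in the series.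

I take one other quantity at a time. What does the whole reaction release from member to member? In rising order of the reaction energy in electronic energy between the separate, relaxed molecules of the two sides at ωB97M-V/def2-TZVP//B3LYP-D3(BJ)/def2-SVP in the gas phase: the isopropyl member, -61.1 kcal/mol, and the cyclopropyl member, -60.9 kcal/mol, and the vinyl member, -60.6 kcal/mol, and the tert-butyl member, -60.3 kcal/mol, about the same; the 2-furyl member, -58.9 kcal/mol.

Next, how far have the bonds come? By bond order is meant the Wiberg bond order in the IAO basis, by charge the IAO charge, at B3LYP-D3(BJ)/def2-SVP. The transition state is early in all five members. I check the two new bonds in three members. C1-C4 stands at 24% of its change in bond order at the transition state of the isopropyl member, and O9-C5 stands at 15% of its change in bond order. Now tert-butyl. C1-C4 stands at 25% of its change in bond order at the transition state of the tert-butyl member, and O9-C5 stands at 16% of its change in bond order. Then 2-furyl. C1-C4 stands at 25% of its change in bond order at the transition state of the 2-furyl member, and O9-C5 stands at 15% of its change in bond order.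

Now a length. The optimised structures have a C1-C4 distance of 2.25 Å at the transition state of the tert-butyl member, a C1-C4 distance of 2.26 Å at the transition state of the isopropyl member and a C1-C4 distance of 2.26 Å at the transition state of the 2-furyl member.

Last, I look at one atom of the partner that never varies. The calculation places -0.30 e on O9 at the transition state of the isopropyl member, -0.29 e on O9 at the transition state of the vinyl member and -0.29 e on O9 at the transition state of the 2-furyl member.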